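On the azide side of the step the group next to the reacting atoms is an allyl group, and on the alkyne side each of the two reacting carbons carries one substituent, a methyl group on one and a bromine atom on the other: `C=CC[N:9]=[N+:8]=[N-:5].C[C:2]#[C:7]Br>>C=CC[n:9]1[n:8][n:5][c:2](C)[c:7]1Br`. The step drawn here, read from left to right, is a 1,3-dipolar cycloaddition of an azide to an alkyne.

The azide `C=CC[N:9]=[N+:8]=[N-:5]` holds a chain of three nitrogen atoms. N9 carries the allyl group through its methylene carbon, N8 in the middle of the chain bears the formal positive charge, and N5 at the free end bears the formal negative charge. N9-N8 and N8-N5 are both drawn as double bonds. The carbon-carbon double bond of the allyl group is separated from N9 by the methylene carbon. The alkyne `C[C:2]#[C:7]Br` has a triple bond between C2 and C7. C2 carries the methyl group, C7 carries the bromine atom, and neither alkyne carbon bears hydrogen.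

As drawn, the azide end that carries the allyl group meets the bromine-bearing carbon, and the free end meets the methyl-bearing carbon: N9-C7 forms and N5-C2 forms. At the saddle point N9, N8, N5, C2 and C7 make up a ring of five atoms. N9-N8, N8-N5 and C7-C2 remain bonds between the same atoms, and none of them is drawn double or triple in the product any longer. The product `C=CC[n:9]1[n:8][n:5][c:2](C)[c:7]1Br` is a triazole: a new five-membered ring, free of formal charges, in which N9 bears the allyl group, with its double bond unchanged, C7 the bromine atom and C2 the methyl group.

Both barriers are electronic energies in the gas phase, counted from the separated molecules, on geometries from B3LYP-D3(BJ)/def2-SVP. -2.5 kcal/mol: by so much this step's barrier moves from M06-2X/def2-TZVP, 22.7 kcal/mol, to ωB97M-V/def2-TZVP, 20.2 kcal/mol. In its class, 131 steps computed alike, the same change comes to -2.7 kcal/mol in the median and to between -3.2 kcal/mol and -2.3 kcal/mol in eight of ten: this step lies inside that span. The barrier at M06-2X/def2-TZVP with the class's median added came within 0.5 kcal/mol of the barrier at ωB97M-V/def2-TZVP in eight of ten or more of these steps: allow for as much on a next step of the class. On this step itself 22.7 kcal/mol with the median added gives 20.0 kcal/mol, 0.2 kcal/mol from the 20.2 kcal/mol at ωB97M-V/def2-TZVP: within that allowance; with nothing added the two barriers lie 2.5 kcal/mol apart; this step is itself among the 131 steps counted.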